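What happens between the two sides of this step?

Begin with the groups at the reacting atoms, as the drawing has them: `C[CH:6]=[C:1]=O.Fc1ccc([CH:9]=[O:3])cc1>>C[C@@H:6]1[C:1](=O)[O:3][C@H:9]1c1ccc(F)cc1`.

As drawn, from left to right, this step is a [2+2] cycloaddition of a ketene with a carbonyl compound to a beta-lactone.

C6 of the ketene `C[CH:6]=[C:1]=O` bears a methyl group and a hydrogen. C1 is the central carbon of this ketene, and it is double-bonded to C6. The second molecule is the aldehyde `[O:3]=[CH:9]c1ccc(F)cc1`, whose carbonyl group is made up of C9 and O3. C9 bears a hydrogen and a benzene ring, and that ring carries a fluorine para to C9. O3 is the carbonyl oxygen, double-bonded to C9. On the left, neither C6 nor C9 is a stereocentre.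

The product side holds one molecule, `C[C@@H:6]1[C:1](=O)[O:3][C@H:9]1c1ccc(F)cc1`, with a ring of four atoms: C1, C6, C9 and O3. Two bonds are new on this side. C6-C9 joins the methyl-bearing carbon of the ketene to the carbonyl carbon of the aldehyde, and C1-O3 joins the central carbon of the ketene to the aldehyde oxygen. C6-C1 drops to a single bond, and C9-O3 drops to a single bond. C1 is now the carbonyl carbon of a cyclic ester group, with O3 as its ring oxygen. C6 and C9 are stereocentres in the product, and the drawing fixes the configuration at both of them.

The geometries, the harmonic frequencies and the energies all come from one level, B3LYP-D3(BJ)/def2-SVP in the gas phase; in this class two molecules become one; both reaction energies are taken between the separate, relaxed molecules of the two sides, the reactant side's energy being taken off the product side's; 298.15 K, every species an ideal gas at 1 atm. The correction of this step is +17.0 kcal/mol: its reaction energy is -28.9 kcal/mol in electronic energy and -11.9 kcal/mol in free energy. By itself the entropy term is +13.7 kcal/mol: of two molecules' translation and rotation only one molecule's is left in the product; zero-point energy and thermal enthalpy make up the other +3.3 kcal/mol of the correction. Over 22,021 computed steps of every class in which two molecules become one (up to 28 non-hydrogen atoms), the corrections have their median at +18.1 kcal/mol; +16.1 kcal/mol to +19.7 kcal/mol holds four in five; for a similar step of a class not counted here: add 18.1 kcal/mol to its electronic reaction energy; margin 2.0 kcal/mol. That count is mostly of cycloadditions, though, and a whole class of any kind can lie outside its margin, often at about 15 kcal/mol. Set apart as this class, 383 counted steps show a median correction of +18.2 kcal/mol, with +17.1 kcal/mol to +19.0 kcal/mol for four in five; the step told here stands under that range. To estimate the reaction energy in free energy of a further step of this class, add 18.2 kcal/mol to its electronic reaction energy and allow 1.1 kcal/mol, as far as that range reaches from the median; it is the correction's spread that the margin measures: how accurate the reaction energy is at this level is another matter. On this step, by the count of molecules alone, -28.9 kcal/mol plus 18.1 kcal/mol gives -10.8 kcal/mol, 1.1 kcal/mol from the computed -11.9 kcal/mol: inside the count's margin of 2.0 kcal/mol. The class's rule yields -28.9 kcal/mol plus 18.2 kcal/mol, that is -10.7 kcal/mol, and leaves 1.2 kcal/mol to the computed -11.9 kcal/mol: outside the class's margin of 1.1 kcal/mol; of the two the rule by the count of molecules lands nearer.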